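Which bonds have to be made and which broken between the labelled atoms of this reaction: `C[n:1]1[n:2][n:3][c:6](-c2ccc(C3CC3)cc2)[n:7]1>>C[N-:1][N+:7]#[C:6]c1ccc(C2CC2)cc1.[N:2]#[N:3]`?

As drawn, from left to right, this step is a loss of dinitrogen from a 2,5-disubstituted tetrazole to a nitrile imine.

What is the starting molecule? `C[n:1]1[n:2][n:3][c:6](-c2ccc(C3CC3)cc2)[n:7]1` is a five-membered ring of four nitrogen atoms and one carbon atom. Read around the ring, the atoms run N1, N2, N3, C6, N7 and back to N1. The molecule as drawn carries no formal charge.

What sits at the reacting atoms? N1 bears a methyl group. C6 bears a phenyl ring, and that phenyl ring carries a cyclopropyl group para to C6. N2, N3 and N7 carry no substituent. None of the bonds inside the methyl, phenyl or cyclopropyl groups changes.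

Which bonds break? Two bonds of the ring break: C6-N3 and N1-N2. These two cuts divide the five ring atoms into two sets, N2 with N3 on one side, and C6, N7 and N1 on the other. Atoms that stand apart in the reactant remain apart, and no bond forms between a new pair of atoms.

Which bonds change in order? The two changes of this kind lie at C6-N7 and N2-N3, within the two sets of atoms.

What is new in the products? `[N:2]#[N:3]` is the molecule of N2 and N3, and N2-N3 is a triple bond. `C[N-:1][N+:7]#[C:6]c1ccc(C2CC2)cc1` is an open chain in which the five-membered ring is gone. C6-N7 is a triple bond there, with the substituted phenyl ring on C6. N7 bears a positive formal charge. N1, still bonded to N7 and still bearing its methyl group, bears a negative formal charge.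

In this class one molecule passes through the saddle point; level, geometries and harmonic frequencies: B3LYP-D3(BJ)/def2-SVP, gas phase; both barriers count from the reactant at its lowest located minimum.

The energy that vibrations keep at absolute zero, the zero-point energy, differs between starting point and saddle point: that difference is added.

A correction of -3.8 kcal/mol leads from 44.0 kcal/mol in electronic energy to 40.2 kcal/mol with zero-point energy.

Four in five of 197 counted reactions of the class show a correction from -3.9 kcal/mol to -3.6 kcal/mol, median -3.7 kcal/mol.

Among these reactions a correction of -3.7 kcal/mol brought the electronic barrier to the one with zero-point energy, within a margin of 0.2 kcal/mol, in at least four cases in five.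

44.0 kcal/mol less 3.7 kcal/mol leaves 40.3 kcal/mol; computed: 40.2 kcal/mol; the gap, 0.1 kcal/mol, lies inside the margin.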